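At the reactant end of the path, before any bond has started to change, the two molecules are still separate, and the whole step reads `O=c1o[cH:8][cH:4][cH:2][cH:3]1.CO/[CH:5]=[CH:7]/C#N>>CO[C@@H:5]1[C@@H:3]2C(=O)O[C@@H:8]([CH:4]=[CH:2]2)[C@H:7]1C#N`. As drawn, from left to right, this step is a Diels-Alder reaction of a 2-pyrone with an alkene.

The pyrone, `O=c1o[cH:8][cH:4][cH:2][cH:3]1`, is a six-membered ring of five carbons and one oxygen. The ring oxygen is bonded to the carbonyl carbon on one side and to C8 on the other, so the ring is a cyclic ester, a lactone. The remaining four ring atoms form an unbroken carbon chain from C3 through C2 and C4 to C8. In the form with localised bonds, C3-C2 and C4-C8 are double bonds, and C2-C4 is the single bond between them. Each of these four carbons carries one hydrogen. The two ends of the chain differ: C3 stands next to the carbonyl carbon, whereas C8 stands next to the ring oxygen.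

The alkene, `CO/[CH:5]=[CH:7]/C#N`, has its double bond at C5-C7. C5 carries one hydrogen and a methoxy group, attached through its oxygen. C7 carries one hydrogen and a cyano group. The two groups are drawn on opposite sides of the double bond.

Two bonds form in this step, and none breaks. C3-C5 joins the ring carbon next to the carbonyl carbon to the alkene carbon with the methoxy group. C8-C7 joins the ring carbon on the ring oxygen to the alkene carbon with the cyano group. Within the old frameworks, C3-C2 drops to a single bond, C4-C8 drops to a single bond, and C5-C7 drops to a single bond. C2-C4 rises to a double bond.

The product, `CO[C@@H:5]1[C@@H:3]2C(=O)O[C@@H:8]([CH:4]=[CH:2]2)[C@H:7]1C#N`, is bicyclic, with C3 and C8 as its bridgeheads. Three bridges of two atoms each connect them: the lactone unit of carbonyl carbon and ring oxygen, the new double bond C2-C4, and the saturated pair C5-C7. The methoxy group now stands on C5, beside C3, and the cyano group on C7, beside C8. All four carbons C3, C5, C7 and C8 are drawn with a defined configuration in the product.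

Counted from the complex of the two partners, the energies are electronic, at B3LYP-D3(BJ)/def2-SVP in the gas phase; how far a bond has come is measured by the share made of its change in Wiberg bond order from end to end of the path. The barrier comes to 27.7 kcal/mol, the reaction energy to -7.2 kcal/mol. The saddle point in numbers: C3-C5 2.31 Å (bond order 0.34) and C8-C7 2.06 Å (bond order 0.47). 43%: so far, on the mean, the two forming bonds have come at the saddle point; over 181 steps of the class, computed alike, the median is 40%, and the middle eight tenths run from 37% to 43%: this step lies at the upper edge of that span, within a point of its end. Halved at the median of their reaction energies, -14.4 kcal/mol, these steps show a median of 40% at the saddle points of the more downhill half and of 41% in the other half: within a point of each other: in this class the two halves do not part; this step is of the less downhill half. From class to class: of the 167 classes computed alike, the third whose median reaction energies are the most downhill (-107.9 kcal/mol to -35.0 kcal/mol) has its classes' saddle points at a median of 26%, the middle third 39%, the third at the uphill end (-7.8 kcal/mol to +38.4 kcal/mol) 51%; this step's class, at -14.4 kcal/mol, is of the middle third; for related steps textbooks know this direction, the more downhill the earlier the saddle point, as the Hammond postulate. Within 3 points of the median of this step's class: there lie eight of ten or more of its steps, and so much a next step of the class has to allow for. On the same geometries the more reliable ωB97M-V/def2-TZVP gives this step a reaction energy of -15.9 kcal/mol. At ωB97M-V/def2-TZVP the median reaction energy for this step's class would be about -21 kcal/mol in place of -14.4 kcal/mol.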